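The bonds that have to be made and broken stand in the labelled reaction `O=[N+]([O-])c1cccc([CH2:5][C:8]Cl)c1>>O=[N+]([O-])c1cccc(/[CH:5]=[CH:8]/Cl)c1`: H5-C8 forms and H5-C5 breaks. On the left stands the reactant, a carbene. Its carbene carbon, C8, is bound to two atoms as drawn: chlorine and C5. The neighbouring carbon, C5, is a methylene carbon that holds H5, a second hydrogen and a benzene ring. That ring bears a nitro group, drawn with a positive nitrogen and one negative oxygen, and the nitro group stands meta to the ring carbon that holds C5. On the right stands the product, an alkene, `O=[N+]([O-])c1cccc(/[CH:5]=[CH:8]/Cl)c1`, with the ring on C5 and chlorine on C8, drawn trans across the double bond. The step drawn here, read from left to right, is a 1,2-shift of hydrogen in a singlet carbene.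

The atom that moves is H5. It starts on C5 and ends on C8, the atom directly bonded to C5. C5-C8 rises to a double bond. In the reactant C8 holds no hydrogen, and in the product it holds one, the former H5. C5 holds two hydrogens in the reactant and one in the product, its second hydrogen staying in place. Read along the chain, the reactant runs from the ring through C5 to C8 and ends at chlorine, and the product has the same chain of heavy atoms. The carbon-chlorine bond and the bond from C5 to the ring stand on both sides of the arrow, and the nitro group stands on both sides as well, on the ring. The heavy atoms keep their connections from left to right; the place of H5 and the order of C5-C8 are what differ. At the two reacting atoms, then, the drawn substituents are chlorine on C8 and the nitro-bearing ring on C5.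

At B3LYP-D3(BJ)/def2-SVP in the gas phase: electronic energies, counted from the minimum at the reactant end of the path; a bond's progress is the share made of its change in Wiberg bond order between the path's two ends. 8.9 kcal/mol is the barrier, -64.3 kcal/mol the reaction energy. The saddle point in numbers: H5-C8 1.34 Å (bond order 0.42) and H5-C5 1.29 Å (bond order 0.47). There the two forming and breaking bonds have come 43% of their way on the mean; in its class, 74 steps computed alike, the median is 48% and eight of ten lie between 38% and 52%: this step lies inside that span. Halved at the median of their reaction energies, -53.6 kcal/mol, these steps show a median of 44% at the saddle points of the more downhill half and of 51% in the other half: in this class the bonds have come less far at the saddle points of the more downhill steps; this step is of the more downhill half. From class to class: of the 116 classes computed alike, the third whose median reaction energies are the most downhill (-107.7 kcal/mol to -31.9 kcal/mol) has its classes' saddle points at a median of 27%, the middle third 40%, the third at the uphill end (-6.0 kcal/mol to +37.8 kcal/mol) 51%; this step's class, at -53.6 kcal/mol, is of the first third; for related steps textbooks know this direction, the more downhill the earlier the saddle point, as the Hammond postulate. On a next step of this step's class allow for 10 points to either side of the class's median: eight of ten or more of its steps lie within that; less far the more downhill that next step is.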